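I start with what is drawn. `CC[CH:2]=[N+:4]=[N-:3]` has an ethyl group on C2. C2 also bears one hydrogen and is double-bonded to N4. N4 is double-bonded to N3, the terminal atom. N4 carries the positive formal charge and N3 the negative one. Then the other molecule, `COC[C:7]#[CH:9]`. It has a triple bond between C7 and C9. C7 bears the methoxymethyl group and C9 bears a hydrogen. One end of the triple bond is substituted and the other is bare.

Each molecule has two reacting ends, so there are two ways to line them up. I draw one way as `CC[CH:2]=[N+:4]=[N-:3].COC[C:7]#[CH:9]>>CC[C@H:2]1[N:4]=[N:3][CH:9]=[C:7]1COC`. Here C2-C7 forms and N3-C9 forms. The substituted alkyne carbon ends up bonded to the carbon of the partner. I call this the substituted carbon at carbon path, and its product is `CC[C@H]1N=NC=C1COC`. I draw the other way as `CC[CH:2]=[N+:4]=[N-:3].COC[C:7]#[CH:9]>>CC[C@H:2]1[N:4]=[N:3][C:7](COC)=[CH:9]1`. Here C2-C9 forms and N3-C7 forms. The substituted alkyne carbon ends up bonded to nitrogen. I call this the substituted carbon at nitrogen path, and its product is `CC[C@@H:2]1[CH:9]=[C:7](COC)[N:3]=[N:4]1`. Each product is a ring of five atoms: C2, N4, N3 and the two alkyne carbons. In each, C2-N4 drops to a single bond and C7-C9 drops to a double bond. The methoxymethyl group stands on a ring atom next to C2 in one product and next to N3 in the other.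

Which alignment comes with the lower barrier? The forecaster reasoned that C2 would be the nucleophilic end and N3 the electrophilic end. It reasoned that the methoxymethyl group would polarize the alkyne and make C9 the more electrophilic carbon. The forecaster thought that pairing C2 with C9 and N3 with C7 would be the electronic match. The forecaster argued that the ethyl and methoxymethyl groups would approach each other as C2 and C7 bond, while it expected that the methoxymethyl group would meet no substituent beside nitrogen. The forecaster expected that the substituted carbon at nitrogen path would have the lower barrier. It judged that the methoxymethyl group would polarize only weakly, and it expected that the gap would be clear but moderate.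

Energies now. The level is ωB97M-V/def2-TZVP//B3LYP-D3(BJ)/def2-SVP in the gas phase, the energies are given in electronic energy and a barrier is counted from the separated molecules, unless something else is named. The blind forecast that the substituted carbon at nitrogen path would have the lower barrier holds: the barrier in electronic energy above the separated molecules at ωB97M-V/def2-TZVP//B3LYP-D3(BJ)/def2-SVP in the gas phase on the substituted carbon at nitrogen path, 11.7 kcal/mol, is lower than that on the substituted carbon at carbon path, 13.6 kcal/mol. On the size of the gap, the blind forecast of 3.0 kcal/mol for the gap by which the substituted carbon at nitrogen path would lie below the other, both barriers taken in electronic energy above the separated molecules at ωB97M-V/def2-TZVP//B3LYP-D3(BJ)/def2-SVP in the gas phase, came out 1.1 kcal/mol too large, which counts as a hit.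

I want to look at both saddle points next. The bond orders are of Wiberg's kind, in the IAO basis, at B3LYP-D3(BJ)/def2-SVP. I take the substituted carbon at carbon path, where the reacting atoms form a ring of five atoms. Its optimised saddle point has lengths of 2.28 Å for C2-C7 and 2.30 Å for N3-C9 at the transition state of the substituted carbon at carbon path. Now the substituted carbon at nitrogen path, again with a ring of five reacting atoms. This saddle point has lengths of 2.23 Å for C2-C9 and 2.41 Å for N3-C7 at the transition state of the substituted carbon at nitrogen path.

I commit to the ranking now. The substituted carbon at nitrogen path is favoured over the substituted carbon at carbon path, of the paths computed. In numbers, the barrier in electronic energy above the separated molecules at ωB97M-V/def2-TZVP//B3LYP-D3(BJ)/def2-SVP in the gas phase of the substituted carbon at nitrogen path lies 1.9 kcal/mol below that of the substituted carbon at carbon path.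

What separates the two saddle points? I take the progress of the forming bonds. The mean share of their change in bond order that the two forming bonds have made at the transition state of the substituted carbon at carbon path, 26%, and that at the transition state of the substituted carbon at nitrogen path, 24%, are about the same. As for the position along the path, the transition state is early in both paths. The balance between the two forming bonds is my next question. The synchronicity at the transition state of the substituted carbon at nitrogen path, 0.80, is smaller than that at the transition state of the substituted carbon at carbon path, 0.90.

And the products? I check the reaction energies. The reaction energy in electronic energy between the separate, relaxed molecules of the two sides at ωB97M-V/def2-TZVP//B3LYP-D3(BJ)/def2-SVP in the gas phase on the substituted carbon at carbon path, -60.3 kcal/mol, and that on the substituted carbon at nitrogen path, -60.7 kcal/mol, are about the same.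

One more pair of barriers remains for me to set side by side. The barrier in electronic energy above the separated molecules at B3LYP-D3(BJ)/def2-SVP in the gas phase on the substituted carbon at carbon path, 10.3 kcal/mol, is higher than that on the substituted carbon at nitrogen path, 8.2 kcal/mol.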